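The reaction `CCc1ccc([C:2]2=[CH:1][C:5](=[O:7])[C:10](=[O:3])[O:8]2)cc1>>CCc1ccc([C:2]([CH:1]=[C:5]=[O:7])=[O:8])cc1.[C-:10]#[O+:3]` asks for two bonds to be broken, O8-C10 and C10-C5, and for none to be made between atoms that were apart. As drawn, from left to right, this step is a loss of carbon monoxide from a furan-2,3-dione to an alpha-oxoketene.

The reactant holds a five-membered ring of four carbons and one oxygen: C2, C1, C5, C10 and O8. C2 and C1 are joined by the ring's one carbon-carbon double bond. C2 also carries a benzene ring with an ethyl group para to the point of attachment, and C1 carries one hydrogen. C5 is a ketone carbon with its oxygen O7. C10 bears the oxygen O3 outside the ring and is bound to the ring oxygen O8, and with these two oxygens it forms a cyclic ester group whose carbonyl carbon is the direct neighbour of C5.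

Both bonds to be broken end at C10, so the ring opens and that atom departs with O3 alone. O8-C2 rises to a double bond, which makes C2 a ketone carbon that still bears the benzene ring. C1-C2 drops to a single bond, and C5-C1 rises to a double bond. C5-O7 is drawn as a double bond on both sides of the arrow, and C5 now has two neighbours, C1 and O7, in a chain with two cumulated double bonds. C10-O3 rises to a triple bond, and the carbon monoxide is drawn with a formal negative charge on C10 and a formal positive charge on O3.

B3LYP-D3(BJ)/def2-SVP, gas phase, for energies, geometries and harmonic frequencies alike; in this class one molecule passes through the saddle point, and both barriers count from the reactant at its lowest located minimum. Vibrations keep half a quantum each even at absolute zero: the zero-point energy; its change on the way to the saddle point goes into the barrier. A correction of -2.8 kcal/mol leads from 28.8 kcal/mol in electronic energy to 26.0 kcal/mol with zero-point energy. In the 313 reactions counted for this class the median correction is -2.8 kcal/mol, four in five from -3.0 kcal/mol to -2.5 kcal/mol. Among these reactions a correction of -2.8 kcal/mol brought the electronic barrier to the one with zero-point energy, within a margin of 0.3 kcal/mol, in at least four cases in five. For this reaction the median correction gives 26.0 kcal/mol, the computed barrier 26.0 kcal/mol: a gap of 0.0 kcal/mol, inside the margin.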